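Methoxycarbonyl member: `COC(=O)[C:1]1=[C:6](C)[CH2:4][S:8](=O)(=O)[CH2:9]1>>COC(=O)[C:1]([C:6](C)=[CH2:4])=[CH2:9].O=[S:8]=O`. Methoxy member: `CO[C:1]1=[C:6](C)[CH2:4][S:8](=O)(=O)[CH2:9]1>>CO[C:1]([C:6](C)=[CH2:4])=[CH2:9].O=[S:8]=O`. The pair shown is made of two reactions of a single class: from left to right as drawn, a cheletropic loss of sulfur dioxide from a 3-sulfolene to a diene each time.

Same in both reactions: the left-hand side is one molecule, a five-membered ring of C1, C6, C4, S8 and C9, with a double bond between C1 and C6, two oxygens on S8 and a methyl group on C6. The right-hand side is two molecules: an open-chain diene, and sulfur dioxide, which holds S8 and its two oxygens. The bonds, once for both members: C4-S8 breaks and C9-S8 breaks, so S8 has no bond to carbon on the right-hand side and the ring is gone. C4-C6 rises to a double bond, C1-C9 rises to a double bond, and C6-C1 drops to a single bond. The diene's chain reads C4, C6, C1, C9, with methylene ends at C4 and C9. The one changed group: the methoxycarbonyl member has its ester group on C1, bound through the carbonyl carbon, and the methoxy member has its methoxy group on C1, bound through oxygen. On each side the group stands on C1, one of the atoms whose bonds change, and C1 has no bond to S8.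

What is compared throughout is the electronic reaction energy at B3LYP-D3(BJ)/def2-SVP; either member's reaction energy is a difference between the separate, relaxed molecules of the two sides: right-hand side less left-hand side; the structures of reactants and products were optimised once, in the gas phase, and both media use them; which member has the lower, that is the more negative, reaction energy is said only for differences above 1.0 kcal/mol. In the gas phase the methoxycarbonyl member shows a reaction energy of 12.8 kcal/mol, the methoxy member one of 5.0 kcal/mol, so that the methoxy member lies 7.8 kcal/mol lower. The methoxycarbonyl member's reaction energy in a conductor-like polarizable continuum model of toluene amounts to 14.8 kcal/mol, the methoxy member's to 7.0 kcal/mol, so that the methoxy member lies 7.8 kcal/mol lower. Subtracting the methoxycarbonyl member's reaction energy from the methoxy member's gives the energy of a formal exchange: the methoxy member's reaction forwards, the methoxycarbonyl member's backwards. As the medium changes, the methoxycarbonyl member's reaction energy shifts by +2.0 kcal/mol, the methoxy member's by +2.0 kcal/mol; the difference is -7.8 kcal/mol both times: unchanged to the tenth. In this class, where 365 pairs of 285 reactions are counted, signs aside, the median is 1.7 kcal/mol for a reaction energy's shift and 0.2 kcal/mol for a difference's change, and 0.5 kcal/mol bounds the change in eight pairs out of ten; ranking is possible in the gas phase for 269 pairs: in the conductor-like model of toluene the ranking comes out the same in 262, opposite in none, too close to call in 7; this pair is part of that count. In the case of one more pair from this class, the difference in the gas phase is kept as the estimate in the conductor-like model of toluene, with 0.5 kcal/mol either way covering eight cases out of ten; the ranking is kept in 262 of 269 ranked pairs; for a single reaction energy the median shift is 1.7 kcal/mol, two times the difference's 0.2 kcal/mol or more; whether the continuum model is right in itself, these counts do not say. The rule holds exactly here: the difference is the same to the tenth at both settings; the ranking is the same both times: the methoxy member lies lower in the gas phase and in the conductor-like model of toluene.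

How often such an estimate holds was counted on some computed cases of the class; for further cases it may hold less often.

Oxidised sulfur needs a larger basis than def2-SVP. B3LYP-D3(BJ)/def2-SVP puts the gas-phase reaction energies too low: on the same geometries ωB97M-V/def2-TZVP gives +21.9 kcal/mol for the methoxycarbonyl member and +14.5 kcal/mol for the methoxy member.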